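`Br[C:8]([CH:3]=[CH2:1])=[CH2:2].N#C[C:7](C#N)=[CH2:5]`

Bromine sits on C8 of `Br[C:8]([CH:3]=[CH2:1])=[CH2:2]`. C8 is bonded to the methylene end C2 and to C3, and the double bond of C3 runs to the other methylene end, C1. In `N#C[C:7](C#N)=[CH2:5]` both cyano groups sit on C7, and the double bond of C7 runs to the methylene end C5.

The whole step as drawn: `Br[C:8]([CH:3]=[CH2:1])=[CH2:2].N#C[C:7](C#N)=[CH2:5]>>N#C[C:7]1(C#N)[CH2:2][C:8](Br)=[CH:3][CH2:1][CH2:5]1`. Two bonds form, C1-C5 and C2-C7, and a six-membered ring closes in the product, with the bromine still on C8. C1-C5 joins two methylene ends, while C2-C7 joins a methylene end to the carbon with the two cyano groups. C3-C8 rises to a double bond. C1-C3 drops to a single bond, C8-C2 drops to a single bond, and C5-C7 drops to a single bond. As drawn, from left to right, this step is a Diels-Alder reaction.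

The saddle point of this step and the minima on both sides were optimised at B3LYP-D3(BJ)/def2-SVP in gas phase. At that saddle point the reacting atoms form a ring of six atoms. The other levels are single points on those same structures, so only the energy evaluated on them changes from level to level.

How high is the barrier at each level? How far apart do the levels put it? And does the reaction energy differ from level to level by the same amount? Convention for these notes: unless something else is named, an energy here is an electronic energy at B3LYP-D3(BJ)/def2-SVP in the gas phase and a barrier is counted from the separated molecules.

Start with the shift to the level that changes both functional and basis set. In electronic energy in the gas phase, the change from B3LYP-D3(BJ)/def2-SVP to M06-2X/def2-TZVP//B3LYP-D3(BJ)/def2-SVP raises the barrier, counted from the separated molecules, by 6.1 kcal/mol.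

Now the barriers themselves, all three side by side. Keeping the structures of the saddle point and of the minima on both sides as B3LYP-D3(BJ)/def2-SVP gave them, the barrier in electronic energy above the separated molecules in the gas phase is 9.0 kcal/mol at B3LYP-D3(BJ)/def2-SVP, 8.0 kcal/mol at B3LYP-D3(BJ)/6-31G(d) and 15.1 kcal/mol at M06-2X/def2-TZVP.

Next, the other end of the step: `N#CC1(C#N)CCC=C(Br)C1` set against the separated `C=CC(=C)Br` and `C=C(C#N)C#N`. Taking the geometry's own level to begin with, the calculation arrives at a reaction energy of -45.0 kcal/mol between the separate, relaxed molecules of the two sides, in electronic energy at B3LYP-D3(BJ)/def2-SVP in the gas phase. Next comes a reaction energy of -45.3 kcal/mol between the separate, relaxed molecules of the two sides, in electronic energy at B3LYP-D3(BJ)/6-31G(d)//B3LYP-D3(BJ)/def2-SVP in the gas phase. The last of the three levels brings a reaction energy of -45.5 kcal/mol between the separate, relaxed molecules of the two sides, in electronic energy at M06-2X/def2-TZVP//B3LYP-D3(BJ)/def2-SVP in the gas phase.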